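`O=C1CC[N+:3](=[CH2:4])[N-:6]1.COC(OC)[CH:7]=[CH2:2]>>COC(OC)[C@H:7]1[CH2:4][N:3]2CCC(=O)[N:6]2[CH2:2]1`

`O=C1CC[N+:3](=[CH2:4])[N-:6]1.CCC[CH:7]=[CH2:2]>>CCC[C@H:7]1[CH2:4][N:3]2CCC(=O)[N:6]2[CH2:2]1`

Each of the two reactions drawn here, read from left to right, is a 1,3-dipolar cycloaddition of an azomethine imine to an alkene.

One group is all that differs between the two alkenes: C7 carries a dimethoxymethyl group in the dimethoxymethyl member and a propyl group in the propyl member. The dimethoxymethyl group is a single carbon bearing one hydrogen and two methoxy groups; the propyl group is an unbranched chain of three carbons. The other partner is the same molecule in both members: an azomethine imine built into a five-membered ring, with the exocyclic methylene carbon C4 double-bonded to the positively charged N3, and the negatively charged N6 bonded to N3 and to the ring's carbonyl carbon. Each alkene has C7 double-bonded to its methylene end, C2. In both members C4-C7 forms and N6-C2 forms, C4-N3 drops to a single bond, and C7-C2 drops to a single bond; no bond is drawn as breaking. The changed group stands directly on C7, one end of the new bond C4-C7. Each product is neutral as drawn and has two five-membered rings sharing N3 and N6: the original ring, still holding its carbonyl, and a new ring of N3, C4, C7, C2 and N6.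

No structure is optimised anew in the solvent model: the geometries are the gas-phase ones; no lower barrier is named where the two lie within 1.0 kcal/mol; electronic energy and the level B3LYP-D3(BJ)/def2-SVP apply to every barrier here; the two barriers have the same kind of zero: the separated molecules.

In the gas phase one finds a barrier of 2.9 kcal/mol for the dimethoxymethyl member and of 7.2 kcal/mol for the propyl member; the gap is 4.3 kcal/mol, and the lower barrier is the dimethoxymethyl member's.

In a conductor-like polarizable continuum model of toluene the barrier is 5.7 kcal/mol for the dimethoxymethyl member and 9.4 kcal/mol for the propyl member, a gap of 3.7 kcal/mol with the dimethoxymethyl member as the lower.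

The barriers move by +2.8 kcal/mol for the dimethoxymethyl member and by +2.2 kcal/mol for the propyl member between the gas phase and the conductor-like model of toluene; taken as the propyl member's barrier less the dimethoxymethyl member's, the gap is +4.3 kcal/mol in the gas phase and +3.7 kcal/mol in the conductor-like model of toluene, a move of 0.6 kcal/mol.

Over 94 counted pairs, made of 113 reactions of this class, a gap moves by 0.4 kcal/mol in the median where a barrier moves by 2.1 kcal/mol (sizes alone), and by 0.7 kcal/mol or less in eight pairs of ten; the order that is called in the gas phase, in 63 pairs, stands in the conductor-like model of toluene in 63, is turned round in none and is too close to call in none; this pair is among those counted.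

For a further pair of this class, take the gap in the gas phase as the estimate of the gap in the conductor-like model of toluene, usually to within 0.7 kcal/mol; the barriers themselves move at least twice as far: 2.1 kcal/mol in the median against 0.4 kcal/mol; the 0.7 kcal/mol comes from the spread of the gaps' moves and says nothing of the error of the continuum model.

Here the gap moves by 0.6 kcal/mol, which is within the allowance of 0.7 kcal/mol; and the order stands: the lower barrier is the dimethoxymethyl member's in the gas phase and in the conductor-like model of toluene.

How often such an estimate holds was counted on some computed cases of the class; for further cases it may hold less often.

The members are compared by their endo transition states, and the exo ones are left out.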